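In `Cc1ccc[n:6]c1.C[CH:9](C)[Br:1]>>Cc1ccc[n+:6]([CH:9](C)C)c1.[Br-:1]`, N6 is a ring nitrogen with a ring carbon on each side, and a methyl group stands on the ring carbon next but one to it. C9 carries two methyl groups, one hydrogen and Br1, which makes it a secondary carbon. The ring methyl group lies outside the bonds that change. As drawn, N6-C9 forms and C9-Br1 breaks in the same step. N6 ends with a formal positive charge, Br1 leaves as the bromide anion, and C9 keeps both of its methyl groups and its hydrogen. The step drawn here, read from left to right, is a Menshutkin-type alkylation of an azine at nitrogen by an alkyl halide.

The forecaster pictured N6 attacking C9 from the side opposite Br1. The forecaster reasoned that the two methyl groups on C9 would obstruct this approach and raise the barrier above that of a primary halide. The forecaster thought that the ring methyl group would add only a little electron density at the nitrogen. A good leaving group such as bromide should ease the climb. For the energy of the whole step, the forecaster reasoned that making a cation and an anion from neutral molecules would be costly on its own. The forecaster assumed that a continuum of high dielectric would solvate the separated ions well and leave the reaction energy negative. The branched group on N6 was expected to press against the ring hydrogens beside it and trim the energy released.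

The question now is how high the barrier stands and from which zero it is counted. What follows is electronic energy at ωB97M-V/def2-TZVP on geometries from B3LYP-D3(BJ)/ma-def2-SVP (with p functions on hydrogen) in a conductor-like polarizable continuum model of acetonitrile wherever nothing else is named, with each barrier counted from the separated molecules; the geometries were optimised in that medium too. The calculation gives a 17.0 kcal/mol barrier in electronic energy above the separated molecules at ωB97M-V/def2-TZVP//B3LYP-D3(BJ)/ma-def2-SVP (with p functions on hydrogen) in a conductor-like polarizable continuum model of acetonitrile. On the height of the climb, the blind forecast of 24.0 kcal/mol for the barrier in electronic energy above the separated molecules at ωB97M-V/def2-TZVP//B3LYP-D3(BJ)/ma-def2-SVP (with p functions on hydrogen) in a conductor-like polarizable continuum model of acetonitrile was 7.0 kcal/mol too high.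

The separated molecules are one zero, and the complex that the two partners form is another. That second zero yields a 21.0 kcal/mol barrier in electronic energy above the complex of the two partners at ωB97M-V/def2-TZVP//B3LYP-D3(BJ)/ma-def2-SVP (with p functions on hydrogen) in a conductor-like polarizable continuum model of acetonitrile. The distance between the two zeros can also be read with the method used for the geometries. Counted from the complex of the two partners the barrier in electronic energy at B3LYP-D3(BJ)/ma-def2-SVP (with p functions on hydrogen) in a conductor-like polarizable continuum model of acetonitrile is 4.8 kcal/mol higher than counted from the separated molecules. One caution: in a basis of this size each partner borrows the other's basis functions once the two are close, which lowers the complex and the transition state by a few kcal/mol against the separated molecules (basis-set superposition).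

The structures now stay fixed while the method changes. The barrier in electronic energy above the separated molecules in a conductor-like polarizable continuum model of acetonitrile, always with the saddle point and the minima on both sides as optimised at B3LYP-D3(BJ)/ma-def2-SVP (with p functions on hydrogen), comes to 11.1 kcal/mol at B3LYP-D3(BJ)/ma-def2-SVP (with p functions on hydrogen), 12.3 kcal/mol at B3LYP-D3(BJ)/def2-TZVP, 17.8 kcal/mol at M06-2X/def2-TZVP, 17.1 kcal/mol at ωB97X-D/def2-TZVP and 17.0 kcal/mol at ωB97M-V/def2-TZVP.

Last comes the medium, with the geometries again left untouched. Going from the gas phase to a conductor-like polarizable continuum model of dichloromethane at B3LYP-D3(BJ)/ma-def2-SVP (with p functions on hydrogen), both on the geometries optimised in a conductor-like polarizable continuum model of acetonitrile, in electronic energy, lowers the barrier, counted from the separated molecules, by 6.8 kcal/mol. Next, going from the gas phase to a conductor-like polarizable continuum model of acetonitrile at B3LYP-D3(BJ)/ma-def2-SVP (with p functions on hydrogen), both on the geometries optimised in a conductor-like polarizable continuum model of acetonitrile, in electronic energy, lowers the barrier, counted from the separated molecules, by 7.7 kcal/mol. Finally, going from the gas phase to a conductor-like polarizable continuum model of water at B3LYP-D3(BJ)/ma-def2-SVP (with p functions on hydrogen), both on the geometries optimised in a conductor-like polarizable continuum model of acetonitrile, in electronic energy, lowers the barrier, counted from the separated molecules, by 7.9 kcal/mol.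

Where the step leads is the remaining question. The path ends with a reaction energy of -20.6 kcal/mol in electronic energy between the minima at the two ends of the path at ωB97M-V/def2-TZVP//B3LYP-D3(BJ)/ma-def2-SVP (with p functions on hydrogen) in a conductor-like polarizable continuum model of acetonitrile. The path also carries a reaction energy of -24.1 kcal/mol in electronic energy between the minima at the two ends of the path at B3LYP-D3(BJ)/ma-def2-SVP (with p functions on hydrogen) in a conductor-like polarizable continuum model of acetonitrile. The step has a reaction energy of -19.2 kcal/mol in electronic energy between the separate, relaxed molecules of the two sides at ωB97M-V/def2-TZVP//B3LYP-D3(BJ)/ma-def2-SVP (with p functions on hydrogen) in a conductor-like polarizable continuum model of acetonitrile. The blind forecast of -10.0 kcal/mol for the reaction energy in electronic energy between the separate, relaxed molecules of the two sides at ωB97M-V/def2-TZVP//B3LYP-D3(BJ)/ma-def2-SVP (with p functions on hydrogen) in a conductor-like polarizable continuum model of acetonitrile was 9.2 kcal/mol too high.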